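The reactant `C[C@H]1[NH:8][C@H:7]1[CH:5]=[O:9]` is an aziridine, a three-membered ring of one nitrogen and two carbons. One ring carbon bears a methyl group. The other, C7, bears a formyl group made up of C5, its hydrogen H5 and the oxygen O9. The ring nitrogen N8 is bonded to C7 and carries one hydrogen of its own. With labels the step is written `C[C@H]1[NH:8][C@H:7]1[CH:5]=[O:9]>>[O+:9]#[C-:5].C[C@H]1[NH2+:8][CH-:7]1`. Three bonds change as drawn. N8-H5 forms. C5-H5 breaks. C7-C5 breaks. The fragment of C5 and O9 leaves as carbon monoxide, `[C-:5]#[O+:9]`. What remains is the ring `C[C@@H]1[CH-:7][NH2+:8]1`, drawn with a positive formal charge on N8, which now holds two hydrogens, and a negative formal charge on C7. The reacting atoms N8, C7, C5 and H5 form a ring of four atoms at the transition state.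

From the structures alone one would expect a demanding step. The forecaster reasoned that a formyl carbon-hydrogen bond is strong and that a hydrogen should find it awkward to bridge two atoms separated by a third. It reasoned further that a product with two adjacent charges would lie high where no solvent supports them, so the barrier was expected to be very high. The forecaster inferred that a transition state before such a product should be late, with the hydrogen expected to be largely transferred. Within the transfer the forecaster thought that the hydrogen would have to leave C5 before its bond to N8 could become real. The rupture of the carbon-carbon bond and the departure of carbon monoxide were expected as a distinct later phase, so that the path would run in two stages through one transition state.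

Two conventions are needed to follow the path. On the energies, unless something else is named, an energy here is an electronic energy at B3LYP-D3(BJ)/def2-SVP in the gas phase, and a barrier is counted from the minimum at the reactant end of the path. On the bonding, the bond orders are of Wiberg's kind, in the IAO basis and the charges are IAO charges.

The place to look near the reactant end is the position of H5 between C5 and N8, along with the link from C7 to the formyl carbon. The calculation finds that 5% into the stretch of the path in which the bonds change, the electronic energy at B3LYP-D3(BJ)/def2-SVP in the gas phase stands at 19.3 kcal/mol above the minimum at the reactant end of the path; N8-H5 is 1.99 Å long (bond order 0.03), C7-C5 is 1.67 Å long (0.89), C5-H5 is 1.12 Å long (0.86).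

Where does the top of the path lie? According to the calculation, the transition state lies at 35% of the stretch of the path in which the bonds change. On this position, the blind forecast that the transition state would be late does not hold: judged by how far the bond changes have come, the transition state is central. The height of the top comes out of the calculation as a 62.7 kcal/mol barrier in electronic energy above the minimum at the reactant end of the path at B3LYP-D3(BJ)/def2-SVP in the gas phase. On the same geometries the second level gives a 62.8 kcal/mol barrier in electronic energy above the minimum at the reactant end of the path at ωB97M-V/def2-TZVP//B3LYP-D3(BJ)/def2-SVP in the gas phase. On the height, the blind forecast of 60.0 kcal/mol for the barrier in electronic energy above the minimum at the reactant end of the path at B3LYP-D3(BJ)/def2-SVP in the gas phase came out 2.7 kcal/mol too low.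

How do the two bonds to H5 share the transfer? In the calculation, at the transition state, C5-H5 and N8-H5 are about equally far along. On the sequence, the blind forecast that C5-H5 would change before N8-H5 along the path does not hold: along the path C5-H5 and N8-H5 change together.

The carbon-carbon bond is the next thing to place on the path. The calculation shows that C7-C5 is half changed at 49% of the stretch of the path in which the bonds change. On the number of phases, the blind forecast that the path would run in two stages does not hold: along the path the bonds change in one stage.

What remains is to see where H5 and the carbon monoxide fragment stand near the product end. There the calculation finds that 98% into the stretch of the path in which the bonds change, the electronic energy at B3LYP-D3(BJ)/def2-SVP in the gas phase stands at 55.5 kcal/mol above the minimum at the reactant end of the path; N8-H5 is 1.04 Å long (bond order 0.83), C7-C5 is 2.39 Å long (0.29), C5-H5 is 2.18 Å long (0.05).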